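How high is the barrier to the first move of this ring out of its starting shape? The case is `[C@H:5]1([C@H:6]([NH:7]c2sc3c(n2)cc(c(F)c3)Cl)[CH2:3][CH2:8][CH2:2][CH2:1]1)[O:4]Cc1ccccc1`. The neural network potential OrbMol v2 provided the energies and coordinates. The moving part is the saturated ring C6-C3-C8-C2-C1-C5, in which C3, C8, C2 and C1 carry hydrogen alone. C6 bears N7, the amino nitrogen that ties the ring to a benzothiazole with fluorine and chlorine on its benzo portion, and its bonded neighbour C5 bears O4, the oxygen of a benzyl ether. Both aromatic groups lie outside the moving part and ride on the ring as it folds. The step is a cyclohexane ring moving out of its chair. The drawing fixes the stereocentres at C6 and C5, yet it leaves the ring shape open. Which position does each group take at the start? What shape does the ring reach, and how far does it pucker along the way? N7 on C6 is equatorial and O4 on C5 is axial in the starting chair. A chair with an axial group need not be the lower of the ring's two chairs. The potential mimics ωB97M-V in def2-TZVPD. From the chair the ring goes over to a twist-boat. At the top of the barrier the total pucker of the ring comes to 0.58 Å; it is 0.57 Å in the chair and 0.79 Å in the twist-boat. The zero is the starting form, in gas-phase electronic energy. The step costs an 11.4 kcal/mol barrier. The path started from one initial conformer. The end lies 6.1 kcal/mol above the start. The profile also carries a return barrier of 5.3 kcal/mol. This is the first leg of a ring inversion; the way on to the other chair was not computed.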